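Look first at the ketone `C[C@@H:8]1[CH:3]=[C:4](CC#N)[CH2:2][C:7]1=[O:9]`, a five-membered ring. The carbonyl carbon C7 sits between two ring carbons: C8, which carries a methyl group, and C2, a plain methylene. On the far side of the ring, C3 and C4 hold the double bond, and C4 carries the cyanomethyl group.

Carbon monoxide can leave only if two bonds break, C8-C7 and C2-C7. The oxygen O9 stays on C7 and departs with it. What remains of the ring is the chain of C8, C3, C4 and C2. In the same step C8-C3 rises to a double bond, C4-C2 rises to a double bond, C7-O9 rises to a triple bond, and C3-C4 drops to a single bond.

The fork lies in the new alkene at C8-C3. On one path the reaction is `C[C@@H:8]1[CH:3]=[C:4](CC#N)[CH2:2][C:7]1=[O:9]>>C/[CH:8]=[CH:3]/[C:4](CC#N)=[CH2:2].[C-:7]#[O+:9]`, which gives the E-alkene `C=C(/C=C/C)CC#N`. On the other it is `C[C@@H:8]1[CH:3]=[C:4](CC#N)[CH2:2][C:7]1=[O:9]>>C/[CH:8]=[CH:3]\[C:4](CC#N)=[CH2:2].[C-:7]#[O+:9]`, which gives the Z-alkene `C=C(/C=C\C)CC#N`. Both paths break the same two bonds and release the same carbon monoxide.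

The forecaster pictured the methyl on C8 swinging outward on the path to the E-alkene and inward on the path to the Z-alkene. The forecaster argued that the inward methyl would be pushed into the hollow of the forming diene, toward one hydrogen on C2 and toward the departing carbonyl fragment. The forecaster reasoned that the outward methyl would avoid this repulsion. The forecaster judged that the cyanomethyl group on C4 would not discriminate between the paths. The forecaster expected that the E-alkene path would have the lower barrier. It also guessed at the size of the gap between the two barriers.

Now the barriers. The level is ωB97M-V/def2-TZVP//B3LYP-D3(BJ)/def2-SVP in the gas phase and the energies are given in electronic energy, unless something else is named; a barrier is counted from the reactant at its lowest located minimum. The blind forecast that the E-alkene path would have the lower barrier holds: the barrier in electronic energy above the reactant at its lowest located minimum at ωB97M-V/def2-TZVP//B3LYP-D3(BJ)/def2-SVP in the gas phase on the Z-alkene path, 60.5 kcal/mol, is higher than that on the E-alkene path, 54.9 kcal/mol. As for the size of the gap, the blind forecast of 4.0 kcal/mol for the gap by which the E-alkene path would lie below the other, both barriers taken in electronic energy above the reactant at its lowest located minimum at ωB97M-V/def2-TZVP//B3LYP-D3(BJ)/def2-SVP in the gas phase, came out 1.6 kcal/mol too small, which counts as a hit.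

In the calculation, the barrier in electronic energy above the reactant at its lowest located minimum at ωB97M-V/def2-TZVP//B3LYP-D3(BJ)/def2-SVP in the gas phase of the E-alkene path lies 5.6 kcal/mol below that of the Z-alkene path. The E-alkene path is favoured over the Z-alkene path, of the paths computed. From the geometry optimisations themselves, the barrier in electronic energy above the reactant at its lowest located minimum at B3LYP-D3(BJ)/def2-SVP in the gas phase on the E-alkene path, 52.1 kcal/mol, is lower than that on the Z-alkene path, 57.3 kcal/mol.

The two product sides can also be set beside the reactant. The reaction energy in electronic energy between the separate, relaxed molecules of the two sides at ωB97M-V/def2-TZVP//B3LYP-D3(BJ)/def2-SVP in the gas phase on the Z-alkene path, 26.4 kcal/mol, is higher than that on the E-alkene path, 23.1 kcal/mol.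

Next come the transition states, where C7 is on its way out. Bond orders are Wiberg bond orders in the IAO basis, at B3LYP-D3(BJ)/def2-SVP. The two paths are about the same in the C8-C7 distance, the mean share of their change in bond order that the two breaking bonds have made and the synchronicity, all at the transition state. On the E-alkene path the optimised structure has 2.14 Å for C8-C7 and 2.11 Å for C2-C7 at the E-alkene transition state. Here at the E-alkene transition state, C8-C7 and C2-C7 are about equally far along. The Z-alkene path shows 2.12 Å for C8-C7 and 2.18 Å for C2-C7 at the Z-alkene transition state. Placed beside each other, C2-C7 at the E-alkene transition state, 2.11 Å, is shorter than that bond at the Z-alkene transition state, 2.18 Å.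

Does the distance at the transition state go along with the barrier here?

In this pair the lower barrier in electronic energy above the reactant at its lowest located minimum at ωB97M-V/def2-TZVP//B3LYP-D3(BJ)/def2-SVP in the gas phase goes with the shorter C2-C7 distance at the transition state.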